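`CS/[CH:9]=[CH:1]/[CH:7]=[CH2:6].O=C/[CH:5]=[CH:2]/C(F)(F)F`

Six carbon atoms make up the ring in which the bonds change at the saddle point: C9, C1, C7 and C6 of one molecule, C2 and C5 of the other. The four-carbon chain belongs to `CS/[CH:9]=[CH:1]/[CH:7]=[CH2:6]`, which carries a methylthio group on C9. The two-carbon unit belongs to `O=C/[CH:5]=[CH:2]/C(F)(F)F`, with the trifluoromethyl group on C2 and the aldehyde group on C5. Read from the drawn structures, two bonds form, C6-C2 and C9-C5. C6-C7, C1-C9 and C2-C5 each drop to a single bond, and C7-C1 rises to a double bond. What comes out is the cyclohexene `CS[C@@H]1C=CC[C@H](C(F)(F)F)[C@H]1C=O`. The saddle point located for this step is exo, with the four-carbon chain s-cis, and its geometry, like the geometries of the minima on both sides, was optimised at B3LYP-D3(BJ)/def2-SVP.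

A drawing tells which bonds change; it says nothing about the cost. What has to be fixed before any energy means something? The convention: what follows is electronic energy at B3LYP-D3(BJ)/def2-SVP in the gas phase wherever nothing else is named, with each barrier counted from the separated molecules.

How high, then, is the climb at the geometry's own level? The answer is a barrier of 2.5 kcal/mol in electronic energy above the separated molecules at B3LYP-D3(BJ)/def2-SVP in the gas phase. And what is there on the product side? There the calculation finds a reaction energy in electronic energy between the separate, relaxed molecules of the two sides at B3LYP-D3(BJ)/def2-SVP in the gas phase that comes to -45.8 kcal/mol.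

A sceptic wants to know next what stands inside such a number. Here at B3LYP-D3(BJ)/def2-SVP, in electronic energy, the D3(BJ) dispersion term lowers the barrier, counted from the separated molecules, by 11.5 kcal/mol. What does a single point give next? It gives a barrier of 14.0 kcal/mol in electronic energy above the separated molecules at B3LYP/def2-SVP//B3LYP-D3(BJ)/def2-SVP in the gas phase.

What does the other basis set give? That single point yields a barrier of 14.1 kcal/mol in electronic energy above the separated molecules at B3LYP/6-31G(d)//B3LYP-D3(BJ)/def2-SVP in the gas phase. Against the geometry's own level, going from B3LYP-D3(BJ)/def2-SVP to B3LYP/6-31G(d)//B3LYP-D3(BJ)/def2-SVP, in electronic energy in the gas phase, raises the barrier, counted from the separated molecules, by 11.6 kcal/mol.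

One level remains. What does it make of the same climb? It returns a barrier of 7.1 kcal/mol in electronic energy above the separated molecules at ωB97X-D/def2-SVP//B3LYP-D3(BJ)/def2-SVP in the gas phase. How large is the shift, and which way does it point? The calculation says that going from B3LYP-D3(BJ)/def2-SVP to ωB97X-D/def2-SVP//B3LYP-D3(BJ)/def2-SVP, in electronic energy in the gas phase, raises the barrier, counted from the separated molecules, by 4.6 kcal/mol.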